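`[H]/N=[C:2](/C)[C:3](C)=[C:4](N)[NH2:7]`

C2-N7 forms, C3-C2 breaks and C4-N7 breaks in `[H]/N=[C:2](/C)[C:3](C)=[C:4](N)[NH2:7]>>C[C:3]#[C:4]N.[H]/N=[C:2](/C)[NH2:7]`. The steps classed with this one are steps that start from one molecule, taken from a public data set and computed anew; they share one pattern of bonds with it: a carbon-nitrogen bond forms, a carbon-carbon bond breaks, a carbon-nitrogen bond breaks and a carbon-carbon double bond becomes a triple bond. Membership goes by the changing bonds and by which of them share an atom, not by what else the molecule bears; the largest member has 10 non-hydrogen atoms.

What is the starting molecule? It is one open chain. C2 carries a methyl group and a double bond to a nitrogen that bears one hydrogen. C3 is bonded to C2, carries a further methyl group and is double-bonded to C4. C4 carries two amino groups, and the nitrogen of one of them is N7.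

Which atom changes its partner? N7 starts on C4 and ends on C2, and the one molecule becomes two. C4-C3 rises to a triple bond.

What is new in the products? One product has the triple bond between C3 and C4, with a methyl group on C3 and an amino group on C4. The other has the new C2-N7 bond: C2 now bears a methyl group, a double bond to nitrogen and the amino group of N7.

How do the reacting atoms stand at the saddle point? C2, C3, C4 and N7 form a ring of four atoms there.

The two barriers told here count from the minimum at the reactant end of the path; in this class one molecule passes through the saddle point; all at B3LYP-D3(BJ)/def2-SVP in the gas phase, the geometries and harmonic frequencies too. A barrier with zero-point energy is the electronic barrier plus the change in the energy that vibrations retain at absolute zero. A correction of -3.4 kcal/mol leads from this step's barrier of 85.1 kcal/mol in electronic energy to 81.7 kcal/mol with zero-point energy. Over 50 counted steps of the class: a median correction of -2.8 kcal/mol, -3.8 kcal/mol to -2.2 kcal/mol for four in five; this step's correction lies inside that range. The rule to carry over: electronic barrier less 2.8 kcal/mol gives the barrier with zero-point energy, within 1.0 kcal/mol for at least four in five counted steps. Here: 82.3 kcal/mol with the median correction, 81.7 kcal/mol by the calculation: 0.6 kcal/mol apart, inside the margin.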